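`CC[C:7]([CH:9]=[CH2:5])=[CH2:6].O=C[C:4](F)=[CH2:8]`

Let us start with what stands on the board. In the first molecule, C7 carries an ethyl group and sits between the methylene end C6 and C9, and C9 is bonded to the methylene end C5. In the second molecule, C4 carries a fluorine and a formyl group, and its double bond runs to the methylene C8. The whole change as drawn is `CC[C:7]([CH:9]=[CH2:5])=[CH2:6].O=C[C:4](F)=[CH2:8]>>CC[C:7]1=[CH:9][CH2:5][C@@:4](F)(C=O)[CH2:8][CH2:6]1`.

As drawn, from left to right, this step is a Diels-Alder reaction.

Two bonds form, C5-C4 and C6-C8, and the drawn product has a six-membered ring with fluorine and formyl on C4. In the same drawing, C9-C7 rises to a double bond, while C5-C9, C7-C6 and C4-C8 each drop to a single bond.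

The saddle point and the minima on both sides are optimised at B3LYP-D3(BJ)/def2-SVP. At the saddle point the reacting atoms form a ring of six atoms, and the arrangement is exo, with formyl as the reference group, and s-cis. The two other levels, M06-2X/6-31G(d) and ωB97X-D/6-311+G(d,p), are single points on those same geometries.

So what is open? How high is the barrier at this one saddle point? Which way does the number shift at each of the other two levels, and by how much? One convention for the board: unless the sentence names something else, read every energy as electronic energy at B3LYP-D3(BJ)/def2-SVP in the gas phase and every barrier as measured from the separated molecules.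

We take the shifts one at a time. In the calculation, going from B3LYP-D3(BJ)/def2-SVP to M06-2X/6-31G(d)//B3LYP-D3(BJ)/def2-SVP, in electronic energy in the gas phase, raises the barrier, counted from the separated molecules, by 3.8 kcal/mol. Next on the board, going from B3LYP-D3(BJ)/def2-SVP to ωB97X-D/6-311+G(d,p)//B3LYP-D3(BJ)/def2-SVP, in electronic energy in the gas phase, raises the barrier, counted from the separated molecules, by 6.0 kcal/mol.

Where, then, do the barriers themselves stand? As the calculation has it, with the saddle point and the minima on both sides kept as optimised at B3LYP-D3(BJ)/def2-SVP, the barrier in electronic energy above the separated molecules in the gas phase comes to 9.5 kcal/mol at B3LYP-D3(BJ)/def2-SVP, 13.3 kcal/mol at M06-2X/6-31G(d) and 15.5 kcal/mol at ωB97X-D/6-311+G(d,p).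

Now we turn to the two ends of the drawn equation. What energy separates them? We write down a reaction energy that comes to -48.4 kcal/mol in electronic energy between the separate, relaxed molecules of the two sides at B3LYP-D3(BJ)/def2-SVP in the gas phase. Beside it goes a reaction energy that comes to -54.0 kcal/mol in electronic energy between the separate, relaxed molecules of the two sides at M06-2X/6-31G(d)//B3LYP-D3(BJ)/def2-SVP in the gas phase. The last entry on the board is a reaction energy that comes to -51.3 kcal/mol in electronic energy between the separate, relaxed molecules of the two sides at ωB97X-D/6-311+G(d,p)//B3LYP-D3(BJ)/def2-SVP in the gas phase.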